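Three bonds are drawn as made or broken in this step, `CC[S+:4]([CH2:7][CH3:6])[CH-:3]c1cccc(Cl)c1>>[CH2:6]=[CH2:7].CC[S:4][CH2:3]c1cccc(Cl)c1`: H6-C3 forms, H6-C6 breaks, and C7-S4 breaks. Let us read the left side on the board, `CC[S+:4]([CH2:7][CH3:6])[CH-:3]c1cccc(Cl)c1`. S4 carries the formal positive charge and holds three carbons: C3, C7 and the methylene carbon of the other ethyl group. C3 carries the formal negative charge, one hydrogen and the aryl ring, and that ring has a chlorine meta to the point of attachment. C7 and C6 make up one ethyl group on S4, with C7 joined to sulfur, and H6 is one of the three hydrogens on C6.

The right side has two molecules. One is `[CH2:6]=[CH2:7]`, built from C6 and C7, and here C6-C7 rises to a double bond. The other is `CC[S:4][CH2:3]c1cccc(Cl)c1`, where S4 keeps C3 and the other ethyl group, and C3 holds the former H6 in a new bond. So H6 has to travel from C6 to C3, and S4 has to let go of C7.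

The step drawn here, read from left to right, is an alpha',beta elimination of a free sulfonium ylide over five centres, the ylide carbon taking the beta hydrogen, giving an alkene and a sulfide.

Several questions stay open on the board, and we take them in turn as we walk along the path from the reactant end to the product end. Two agreements go up in the corner. Energies are given in electronic energy at B3LYP-D3(BJ)/def2-SVP in the gas phase and a barrier is counted from the minimum at the reactant end of the path, unless something else is named. By bond order is meant the Wiberg bond order in the IAO basis.

We put our eyes on H6, with its two neighbours C6 and C3, and on the bond C7-S4. 51% into the stretch of the path in which the bonds change, the electronic energy at B3LYP-D3(BJ)/def2-SVP in the gas phase stands at 12.5 kcal/mol above the minimum at the reactant end of the path; H6-C3 is 1.76 Å long (bond order 0.19), H6-C6 is 1.18 Å long (0.75), C7-S4 is 2.41 Å long (0.43).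

Where does the transition state lie? 56% of the stretch of the path in which the bonds change lies before the transition state, and judged by how far the bond changes have come, the transition state is early. How high does the path stand there? The calculation gives a 13.1 kcal/mol barrier at B3LYP-D3(BJ)/def2-SVP in the gas phase, in electronic energy, above the minimum at the reactant end of the path. Beside it stands a 22.5 kcal/mol barrier at ωB97M-V/def2-TZVP//B3LYP-D3(BJ)/def2-SVP in the gas phase, in electronic energy, above the minimum at the reactant end of the path. The path runs in one stage.

Do H6-C6 and H6-C3 change one after the other, or in one movement? Along the path H6-C6 and H6-C3 change together. How do the two bonds at H6 stand at the transition state? At the transition state, H6-C6 and H6-C3 are about equally far along. And where does C7-S4 stand against them there? At the transition state, H6-C3 is less advanced than C7-S4, and C7-S4 is further along than H6-C6 at the transition state. Where along the stretch does each of the three bonds reach its midpoint? C7-S4 is half changed at 52% of the stretch of the path in which the bonds change, H6-C6 is half changed at 60% of that stretch, and H6-C3 is half changed at 61% of that stretch.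

Now we look again at H6 with C3 and C6, and at the bond C7-S4. 100% into the stretch of the path in which the bonds change, the electronic energy at B3LYP-D3(BJ)/def2-SVP in the gas phase stands at 15.0 kcal/mol below the minimum at the reactant end of the path; H6-C3 is 1.11 Å long (bond order 0.89), H6-C6 is 2.13 Å long (0.03), C7-S4 is 2.83 Å long (0.06). The point at 100% of that stretch is not the path's end: its energy stands 7.7 kcal/mol above the minimum at the product end of the path. For the whole step, the calculation finds a reaction energy of -22.7 kcal/mol at B3LYP-D3(BJ)/def2-SVP in the gas phase, in electronic energy, between the minima at the two ends of the path.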